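Trust nothing that cannot be read off the drawing. The step as drawn is `C/[CH:6]=[CH:3]/[CH:1]=[O:9].C/[CH:7]=[CH:4]/c1ccco1>>C[C@H:6]1[CH:3]=[CH:1][O:9][C@H:4](c2ccco2)[C@H:7]1C`. Which groups sit on the reacting atoms? C6 carries a methyl group and a double bond to C3. C3 is bonded to C1, and C1 is the aldehyde carbon, double-bonded to O9. In the other partner, C7 carries a methyl group, and its double-bond neighbour C4 carries the furan ring. Two bonds form, C6-C7 and O9-C4. C3-C1 rises to a double bond, C6-C3 drops to a single bond, C1-O9 drops to a single bond, and C7-C4 drops to a single bond.

The step drawn here, read from left to right, is a hetero-Diels-Alder reaction of a heterodiene with an alkene.

The forecaster reasoned that the furan ring would act as a strong donor towards C4. It reasoned that this push would build positive character on C4, for the weakly nucleophilic O9 to capture later. The forecaster concluded that C6-C7 should change before O9-C4. It expected one saddle point and no intermediate, and it concluded that the path would run in one stage. The forecaster argued that the aldehyde would be a modest acceptor and that the loss of furan conjugation would cost energy. It judged that a mildly exothermic cycloaddition should place the transition state in a central position.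

Now each of those claims goes to the test. The level is B3LYP-D3(BJ)/def2-SVP in the gas phase, the energies are given in electronic energy and a barrier is counted from the complex of the two partners, unless something else is named. Bond orders are Wiberg bond orders in the IAO basis.

How far apart are C6 and C7 on the climb, and how far apart are O9 and C4? 24% into the stretch of the path in which the bonds change, the electronic energy at B3LYP-D3(BJ)/def2-SVP in the gas phase stands at 18.3 kcal/mol above the complex of the two partners; C6-C7 is 2.23 Å long (bond order 0.23), O9-C4 is 2.42 Å long (0.09).

Where does the transition state lie? 41% of the stretch of the path in which the bonds change lies before the transition state. The blind forecast that the transition state would be central does not hold: judged by how far the bond changes have come at the transition state, 39% on average (under 40% early, over 60% late), the transition state is early; the per cent of the stretch says where it lies on the way, which is another measure.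

How high is that saddle point? The calculation gives a barrier that comes to 28.2 kcal/mol in electronic energy above the complex of the two partners at ωB97M-V/def2-TZVP//B3LYP-D3(BJ)/def2-SVP in the gas phase. Beside it stands a barrier that comes to 23.1 kcal/mol in electronic energy above the complex of the two partners at B3LYP-D3(BJ)/def2-SVP in the gas phase. The blind forecast of 24.0 kcal/mol for the barrier in electronic energy above the complex of the two partners at B3LYP-D3(BJ)/def2-SVP in the gas phase came out 0.9 kcal/mol too high, which counts as a hit.

Do C6-C7 and O9-C4 really change one behind the other? The blind forecast that C6-C7 would change before O9-C4 along the path holds: along the path C6-C7 changes before O9-C4. C6-C7 reaches half of its change at 39% of the stretch of the path in which the bonds change, while O9-C4 reaches half of its change at 66% of that stretch.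

How many stages does that take? The blind forecast that the path would run in one stage holds: along the path the bonds change in one stage.

And past the saddle point, how long are C6-C7 and O9-C4? 97% into the stretch of the path in which the bonds change, the electronic energy at B3LYP-D3(BJ)/def2-SVP in the gas phase stands at 1.5 kcal/mol below the complex of the two partners; C6-C7 is 1.56 Å long (bond order 0.95), O9-C4 is 1.57 Å long (0.84).

Still, at 97% of that stretch the path is not yet at its end: the energy there lies 13.3 kcal/mol above the minimum at the product end of the path. The whole path carries a reaction energy of -14.8 kcal/mol in electronic energy between the minima at the two ends of the path at B3LYP-D3(BJ)/def2-SVP in the gas phase.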